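`C/[CH:2]=[N+:3](/C)[O-:1].C[C:7]([N+](=O)[O-])=[CH2:6]>>C[C@H:2]1[N:3](C)[O:1][CH2:6][C@@:7]1(C)[N+](=O)[O-]`

`CC(=O)/[CH:2]=[N+:3](/C)[O-:1].C[C:7]([N+](=O)[O-])=[CH2:6]>>CC(=O)[C@@H:2]1[N:3](C)[O:1][CH2:6][C@:7]1(C)[N+](=O)[O-]`

The two reactions shown share their class: either one, taken from left to right as drawn, is a 1,3-dipolar cycloaddition of a nitrone to an alkene.

The one change between the two reactions is the group on C2: the methyl member carries a methyl group there, the acetyl member an acetyl group, joined to C2 through its carbonyl carbon. On the left-hand side of each reaction stand two separate molecules. One is the nitrone, with C2 double-bonded to N3, a positive charge on N3, a negative charge on O1 and a methyl group on N3. The other is an alkene, whose methylene end C6 is double-bonded to C7, and C7 bears a methyl group and a nitro group. On the right-hand side of each stands one molecule, a ring of five atoms running C2, N3, O1, C6, C7. The bond changes are the same for both members. The right-hand side has two new bonds, C2-C7 and O1-C6. C2-N3 drops to a single bond, and C7-C6 drops to a single bond. The formal charges on N3 and O1 are gone. The changed group sits directly on C2, one of the atoms whose bonds change, on both sides of the reaction. In the ring, that carbon stands between N3 and C7.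

Structures are not part of the comparison: reactants and products are the gas-phase ones in both media; the reaction energies compared are electronic ones, from the single level B3LYP-D3(BJ)/def2-SVP; reaction energies are ranked with their signs, the more negative being the lower, and not ranked at 1.0 kcal/mol or less apart; either member's reaction energy is a difference between the separate, relaxed molecules of the two sides: right-hand side less left-hand side.

In the gas phase the methyl member shows a reaction energy of -27.7 kcal/mol, the acetyl member one of -24.4 kcal/mol; the two differ by 3.3 kcal/mol, with the methyl member the lower.

The methyl member has a reaction energy of -25.3 kcal/mol in a conductor-like polarizable continuum model of toluene, the acetyl member one of -22.4 kcal/mol; the methyl member's reaction energy is the lower of the two, by 2.9 kcal/mol.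

Subtracting the methyl member's reaction energy from the acetyl member's gives the energy of a formal exchange: the acetyl member's reaction forwards, the methyl member's backwards.

The step from the gas phase to the conductor-like model of toluene changes the reaction energy of the methyl member by +2.4 kcal/mol and that of the acetyl member by +2.0 kcal/mol; with its sign, the difference is +3.3 kcal/mol before and +2.9 kcal/mol after the change, 0.4 kcal/mol apart.

For 286 pairs from 353 reactions of the class, 0.4 kcal/mol is the median size of a difference's change, 2.1 kcal/mol that of a reaction energy's shift; in eight pairs out of ten the change is 0.7 kcal/mol or less; 195 pairs can be ranked in the gas phase, and in the conductor-like model of toluene the ranking is unchanged in 176, reversed in none and lost, as too close, in 19; this pair was itself counted.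

For one more pair from the class, the difference in the gas phase serves as the estimate in the conductor-like model of toluene, to within 0.7 kcal/mol eight times out of ten; the ranking is kept in 176 of 195 ranked pairs; one reaction energy alone shifts by 2.1 kcal/mol in the median, at least double the 0.4 kcal/mol of a difference; agreement between the two settings is counted; the accuracy of the continuum model is a separate matter.

This pair's own difference changes by 0.4 kcal/mol between the two settings, within the rule's 0.7 kcal/mol; and the methyl member keeps the lower reaction energy from the gas phase to the conductor-like model of toluene.

How often such an estimate holds was counted on some computed cases of the class; for further cases it may hold less often.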